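What changes, bond by bond, in the step `C[C:4](=[O:1])[N:3](C)[Si:9](C)(C)c1ccoc1>>C/[C:4]([O:1][Si:9](C)(C)c1ccoc1)=[N:3]\C`, and what barrier does it carry? In the reactant, N3 carries three groups: a methyl group, the acetyl carbon C4 and the silicon atom Si9. Next to N3, C4 bears a methyl group and a double bond to O1. Beyond N3, Si9 bears two methyl groups and a furan ring. That ring has five atoms, four carbons and one oxygen, and the ring carbon bonded to silicon is separated from the ring oxygen by one further ring carbon. The step drawn here, read from left to right, is a 1,3-shift of a silyl group from nitrogen to oxygen.

The reactant is an acetamide with a methyl group and a silyl group on its nitrogen. Both structures are neutral and are isomers, with no atom entering or leaving. Si9 is bonded to N3, and O1 stands two bonds away from N3, through C4. Si9-O1 forms, between two atoms that share no bond in the reactant. Si9-N3 breaks. N3-C4 rises to a double bond. C4-O1 drops to a single bond. The furan ring and all the methyl groups stay on the atoms that carry them in the reactant.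

In the product, O1 bridges C4 and Si9 through two single bonds. N3 now bears C4 and its methyl group alone, and the drawing places that methyl group on the same side of the new double bond as the methyl group on C4.

Both barriers are electronic energies in the gas phase, counted from the reactant at its lowest located minimum, on geometries from B3LYP-D3(BJ)/def2-SVP. This step's barrier is 17.7 kcal/mol at B3LYP/def2-SVP and 18.3 kcal/mol at B3LYP-D3(BJ)/def2-SVP: it moves by +0.6 kcal/mol. The 92 steps of its class computed alike show +1.0 kcal/mol in the median for that change, eight of ten between +0.5 kcal/mol and +1.4 kcal/mol: this step lies inside that span. For a next step of this class computed alike: add the class's median to the barrier at B3LYP/def2-SVP and allow for 0.5 kcal/mol: in eight of ten or more of these steps the sum lay that near the barrier at B3LYP-D3(BJ)/def2-SVP. This step's own sum, 18.7 kcal/mol, misses its barrier at B3LYP-D3(BJ)/def2-SVP by 0.4 kcal/mol: within the allowance; taken as it is, the barrier at B3LYP/def2-SVP misses that at B3LYP-D3(BJ)/def2-SVP by 0.6 kcal/mol; this step is itself among the 92 steps counted.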